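On seeing `O(c1c(cccc1)N1CCN(CC1)CCCNc1[n:5][cH:1][c:7]([cH:9][c:2]1C(N(C)C)=O)[O:11][CH2:8][CH:10]=[CH2:12])C>>[C@@H:9]1([C:2](C(=O)N(C)C)=C([N:5]=[CH:1][C:7]1=[O:11])NCCCN1CCN(c2c(cccc2)OC)CC1)[CH2:12][CH:10]=[CH2:8]` the forecaster thought that the ring would give up its aromatic stabilisation. In kind, the step is the Claisen rearrangement of an allyl aryl ether.

Reading the drawing for my own notes. The ring that reacts has six atoms, one of them nitrogen. In the reactant O11 is bonded to ring carbon C7 and to C8, the allyl chain runs from C8 through C10 to the terminal C12, and C9 is the ring carbon between C7 and C2. C2 carries the dimethylamide group, and N5 and C1 lie on the other side of C7. Two bonds are drawn as changing outright: C12-C9 forms and C8-O11 breaks. In the product C9 bears the allyl chain and keeps its hydrogen, C7 is a ketone carbon, and C8 is the terminal alkene carbon. Around those two bonds, O11-C7, C10-C8 and C1-N5 rise to double bonds, while C12-C10, C7-C9, C2-C9 and C7-C1 drop to single bonds.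

The forecaster expected the groups near the reacting atoms to change the barrier only slightly. It reasoned that the ring nitrogen would make the ring somewhat electron-poor, and it reasoned that the amino group would donate density into the ring. To the forecaster these two effects should partly offset each other. The forecaster thought the dimethylamide group next to C9 might hinder the attack there, but that it could also help the conjugated system of the product. The forecaster judged that C9 should otherwise be open to the new bond. The forecaster pictured a somewhat dissociative transition state with bond breaking running ahead of bond forming. It expected C8-O11 to be strongly stretched there and C12-C9 to remain long.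

Now the calculation. The source of the energies and coordinates is OrbMol v2, a neural network potential. The scale is gas-phase electronic energy, from the minimum at the start of the path, where nothing else is named.

For the step as a whole the computation yields a reaction energy of 13.1 kcal/mol, from start to end of the path. The climb comes out as a 39.4 kcal/mol barrier. The blind forecast of 37.0 kcal/mol for the barrier proved 2.4 kcal/mol too low. One initial conformer stands behind the barrier.

Next, the bonds around the two that are drawn as changing. GFN2-xTB supplied the Wiberg bond orders. Around the oxygen and the allyl chain there is O11-C7 with a bond order of 1.44 in the transition state, C10-C8 with a bond order of 1.49 and C12-C10 with a bond order of 1.44. On the nitrogen side of the ring the computed structure shows C1-N5 with a bond order of 1.64 and C7-C1 with a bond order of 1.14. Around the ring carbon under attack come C7-C9 with a bond order of 1.19 and C2-C9 with a bond order of 1.25. The two main bonds carry C8-O11 with a bond order of 0.31 and C12-C9 with a bond order of 0.35.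

Now the lengths. For the bond that breaks, the computed geometry has C8-O11 of length 1.43 Å at the path's reactant end, and beside it C8-O11 at 2.08 Å at the saddle. The guess of 2.10 Å for C8-O11 lay 0.02 Å too long. For the bond that forms, the computed geometry has C12-C9 of length 1.56 Å at the path's product end, and beside it C12-C9 at 2.13 Å in the transition state. The forecast of 2.30 Å for C12-C9 turned out 0.17 Å too long. The potential aims to copy ωB97M-V in def2-TZVPD. One shift fitted to DFT on related steps lowered the energy of the saddle point by three tenths of a kcal/mol.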